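Here is the step as drawn: `C(F)(F)(F)CO[C@@](C1=CC[C@H](n2c(=O)[nH]c(c(c2)C)=O)O1)([NH2+:8]CCC)[O-:10].c1cc[c:2]([nH:3]c1)=[O:9]>>n1(cc(c(=O)[nH]c1=O)C)[C@@H]1OC(=CC1)[C@](OCC(F)(F)F)([NH:8]CCC)[OH:10].[OH:9][c:2]1cccc[n:3]1`

I begin with the neighbours of the reacting atoms. N8 carries a propyl group, H8 and a formal positive charge. N8 is bonded to a tetrahedral carbon. That same carbon bears O10 with a formal negative charge, a trifluoroethoxy group and a ring. In the pyridone, N3 carries H3. N3 is bonded to C2, and C2 carries O9 as a carbonyl oxygen.

The step is a proton relay through 2-pyridone that turns a zwitterionic tetrahedral adduct into the neutral one.

Now I do the bookkeeping. Two bonds form: O10-H3 and H8-O9. Two bonds break: N8-H8 and N3-H3. I write down what is open. Where does each hydrogen sit between nitrogen and oxygen at the transition state? Does the carbon-oxygen bond on the pyridone change as well? What is the barrier? Where does the step end?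

I fix the two outer pictures. In the reactant I have N8-H8 at 1.05 Å at the path's start and an N3-H3 distance of 1.05 Å at the reactant end. In the product I have O10-H3 measuring 1.00 Å at the end of the path and an H8-O9 distance of 1.00 Å at the path's end.

Now the saddle point. Which of the two new bonds is the shorter there? H8-O9 at the saddle, 1.31 Å, is longer than O10-H3, 1.19 Å. And which of the two breaking bonds is stretched further? N3-H3 at the transition state, 1.29 Å, is longer than N8-H8, 1.19 Å.

Lengths alone are too little for me, and I turn to bond orders; the Wiberg bond orders stem from GFN2-xTB. For the forming pair I find a bond order of 0.45 for O10-H3 at the saddle point and a bond order of 0.33 for H8-O9. For the breaking pair I find a bond order of 0.54 for N8-H8 and a bond order of 0.42 for N3-H3. What about the carbon-oxygen bond of the pyridone? The computed structure shows a bond order of 1.34 for O9-C2.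

Next I want the energies. The origin of both geometries and energies is OrbMol v2, which is a neural network potential. For this step, energies are gas-phase electronic energy, counted from the path's first minimum, unless noted; at the reactant end the molecules lie together as one complex. How high is the climb? The computation returns a 4.4 kcal/mol barrier. Where does the step end? I arrive at a reaction energy of -3.0 kcal/mol from one end of the path to the other, where the products lie together as one complex. The path was followed from a single starting conformer. The potential aims to copy ωB97M-V with def2-TZVPD. To match DFT on similar steps, the energy of the saddle point was lowered by three tenths of a kcal/mol.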